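`[CH2:2]=[CH:3][CH:6]=[O:4].CCO[CH:5]=[CH2:7]>>CCO[C@@H:5]1[O:4][CH:6]=[CH:3][CH2:2][CH2:7]1`

`FC(F)(F)[C:6]([CH:3]=[CH2:2])=[O:4].CCO[CH:5]=[CH2:7]>>CCO[C@@H:5]1[O:4][C:6](C(F)(F)F)=[CH:3][CH2:2][CH2:7]1`

Taken from left to right as drawn, the one reaction is a hetero-Diels-Alder reaction of a heterodiene with an alkene and so is the other.

The single change between the two structures lies in the group on C3: a formyl group in the formyl member, a trifluoroacetyl group in the trifluoroacetyl member. On the left-hand side of each reaction stand two molecules: a heterodiene, the chain of C2, C3, C6 and O4 with C2-C3 and C6-O4 as its double bonds, and an alkene with C7-C5 as its double bond and an ethoxy group on C5. On the right-hand side stands one molecule with a ring of six atoms: O4, C5, C7, C2, C3 and C6. Two bonds form, C2-C7 and O4-C5, and they link the two molecules of the left-hand side. Three double bonds of the left-hand side are gone: C2-C3, C6-O4 and C7-C5 each drops to a single bond. C3-C6, a single bond on the left-hand side, rises to a double bond. In the trifluoroacetyl member a trifluoromethyl group sits on C6 on each side, directly on an atom whose bonds change and next to C3 and O4; in the formyl member a hydrogen takes that place.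

A difference of 1.0 kcal/mol or less is too close to call; above that, the lower reaction energy is the more negative or less positive one; the reaction energies compared are electronic ones, from the single level B3LYP-D3(BJ)/def2-SVP; for both members the reaction energy is taken between the separate, relaxed molecules of the two sides, right-hand side less left-hand side; the four numbers rest on the structures optimised in the gas phase. For the reaction energy in the gas phase the calculation returns -34.3 kcal/mol for the formyl member and -40.2 kcal/mol for the trifluoroacetyl member, so that the trifluoroacetyl member lies 5.9 kcal/mol lower. The reaction energies in a conductor-like polarizable continuum model of toluene are -32.6 kcal/mol (the formyl member) and -38.8 kcal/mol (the trifluoroacetyl member); the difference comes to 6.2 kcal/mol, and the lower value belongs to the trifluoroacetyl member. Run the trifluoroacetyl member's reaction forwards and the formyl member's backwards, on paper: the energy of that exchange is the trifluoroacetyl member's reaction energy less the formyl member's. As the medium changes, the formyl member's reaction energy shifts by +1.7 kcal/mol, the trifluoroacetyl member's by +1.4 kcal/mol; the difference reads -5.9 kcal/mol in the gas phase and -6.2 kcal/mol in the conductor-like model of toluene and so changes by 0.3 kcal/mol. In this class, where 112 pairs of 141 reactions are counted, this change of medium shifts a reaction energy by 1.4 kcal/mol and the difference within a pair by 0.3 kcal/mol, median sizes; in eight pairs out of ten the difference changes by at most 0.7 kcal/mol; ranking is possible in the gas phase for 76 pairs: in the conductor-like model of toluene the ranking comes out the same in 74, opposite in none, too close to call in 2; that count includes this pair. If the pair is a new one of this class, the difference in the gas phase serves as the estimate in the conductor-like model of toluene, to within 0.7 kcal/mol eight times out of ten; the lower member stays the lower in 74 of 76 pairs that can be ranked; single reaction energies are shifted at least twice as much, 1.4 kcal/mol against 0.3 kcal/mol in the median; whether the continuum model is right in itself, these counts do not say. This pair's own difference changes by 0.3 kcal/mol between the two settings, within the rule's 0.7 kcal/mol; the ranking is the same both times: the trifluoroacetyl member lies lower in the gas phase and in the conductor-like model of toluene.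

How often such an estimate holds was counted on some computed cases of the class; for further cases it may hold less often.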